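`C=C[C:6]#[N+:2][O-:1].O=C1CCC[CH:3]=[C:4]1F>>C=C[C:6]1=[N:2][O:1][C@@:4]2(F)C(=O)CCC[C@@H:3]12`

`C=C[C:6]#[N+:2][O-:1].C[C:4]1=[CH:3]CCCC1=O>>C=C[C:6]1=[N:2][O:1][C@@:4]2(C)C(=O)CCC[C@@H:3]12`

Taken from left to right as drawn, the one reaction is a 1,3-dipolar cycloaddition of a nitrile oxide to an alkene and so is the other.

The fluoro member and the methyl member share one partner on the left-hand side, the nitrile oxide `C=C[C:6]#[N+:2][O-:1]`, in which C6 carries a vinyl group and a triple bond to N2, and N2, with a positive formal charge, carries O1, with a negative one. The second partner in each is a six-membered ring with a ketone carbonyl and a double bond C3-C4, C4 being the ring atom bonded to the carbonyl carbon: `O=C1CCC[CH:3]=[C:4]1F` in the fluoro member, `C[C:4]1=[CH:3]CCCC1=O` in the methyl member. On the right-hand side of each stands one molecule, `C=C[C:6]1=[N:2][O:1][C@@:4]2(F)C(=O)CCC[C@@H:3]12` and `C=C[C:6]1=[N:2][O:1][C@@:4]2(C)C(=O)CCC[C@@H:3]12` respectively. It has two bonds that the left-hand side lacks, C6-C3 and O1-C4, and these close a five-membered ring of C6, N2, O1, C4 and C3, fused to the six-membered ring at C3-C4. C3-C4 drops to a single bond. C6-N2, triple on the left-hand side, is a double bond on the right-hand side, and the formal charges on N2 and O1 are gone. The one group that is changed is the substituent on C4: a fluorine atom in the fluoro member, a methyl group in the methyl member. On the left-hand side it sits on C4, an atom of the double bond; on the right-hand side it sits on the same atom, now bonded to O1 as well.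

The structures of reactants and products were optimised once, at B3LYP-D3(BJ)/def2-SVP, and both levels use them; lower means further towards the negative; at 1.0 kcal/mol or less apart, two reaction energies are too close to call; what is compared throughout is the electronic reaction energy in the gas phase; right-hand side less left-hand side, taken between the separate, relaxed molecules of the two sides: that is either member's reaction energy.

The reaction energies at B3LYP-D3(BJ)/def2-SVP are -43.4 kcal/mol (the fluoro member) and -38.4 kcal/mol (the methyl member), so that the fluoro member lies 5.0 kcal/mol lower.

The fluoro member has a reaction energy of -38.8 kcal/mol at B3LYP-D3(BJ)/def2-TZVP, the methyl member one of -33.7 kcal/mol: the fluoro member is lower in reaction energy by 5.1 kcal/mol.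

Subtracting the fluoro member's reaction energy from the methyl member's gives the energy of a formal exchange: the methyl member's reaction forwards, the fluoro member's backwards.

As the level changes, the fluoro member's reaction energy shifts by +4.6 kcal/mol, the methyl member's by +4.7 kcal/mol; the difference between the two changes by 0.1 kcal/mol, from +5.0 kcal/mol to +5.1 kcal/mol.

In this class, where 865 pairs of 961 reactions are counted, one reaction energy shifts by 4.4 kcal/mol and a pair's difference by 0.5 kcal/mol (median sizes); in eight pairs out of ten the difference changes by 0.9 kcal/mol at most; a lower member can be named at B3LYP-D3(BJ)/def2-SVP in 624 pairs: at B3LYP-D3(BJ)/def2-TZVP the same member is lower in 541, the other in none, and the call is too close in 83; this pair was itself counted.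

On a further pair from this class, carry the difference at B3LYP-D3(BJ)/def2-SVP over unchanged; eight times out of ten the difference at B3LYP-D3(BJ)/def2-TZVP lies within 0.9 kcal/mol of that; in 541 of the 624 ranked pairs the lower member stays the same; for a single reaction energy the median shift is 4.4 kcal/mol, two times the difference's 0.5 kcal/mol or more; the counts compare one setting with the other and give no verdict on either level.

In this pair the difference changes by 0.1 kcal/mol, within the rule's 0.9 kcal/mol; the fluoro member stays the lower member, at B3LYP-D3(BJ)/def2-SVP and at B3LYP-D3(BJ)/def2-TZVP.

How often such an estimate holds was counted on some computed cases of the class; for further cases it may hold less often.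

With the geometries unchanged, a better level, ωB97M-V/def2-TZVP, gives reaction energies of -52.0 kcal/mol for the fluoro member and -46.6 kcal/mol for the methyl member.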